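Picture a forecaster with the structures, the changing bonds, the level and the medium in front of it, and with no number from any calculation. You can see the same drawing: `Fc1ccc([C:7](=[CH2:1])/[CH:2]=[CH:3]\[CH:9]=[CH:4]/[CH3:8])cc1>>Fc1ccc(/[C:7]([CH3:1])=[CH:2]/[CH:3]=[CH:9]\[CH:4]=[CH2:8])cc1`

The step drawn here, read from left to right, is a [1,7]-sigmatropic hydrogen shift.

What can you read off the structures? H8 sits on the methyl carbon C8 at one end of the chain, and the methylene carbon C1 stands at the other end. C7 carries the fluorinated benzene ring and is joined to both C1 and C2. The H8-C8 bond breaks and the H8-C1 bond forms. C8-C4, C9-C3 and C2-C7 each rise to a double bond, and C4-C9, C3-C2 and C7-C1 each drop to a single bond.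

What would you expect from that alone? The forecaster pictured the chain curling into a helix, so that the two ends could approach. It reasoned that the hydrogen would cross from one face of the chain to the other. The forecaster judged that both sides would be conjugated trienes carrying the ring, and it concluded that the step should be close to thermoneutral. The forecaster expected the hydrogen to be shared almost equally between C8 and C1, with the forming H8-C1 a bit longer than the breaking H8-C8. It expected the transition state to stand central on the path. The forecaster reasoned that the twist of the helix would add some penalty, and it argued that the conjugation of the whole array would be kept throughout. From these points the forecaster inferred a figure for the barrier.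

Now open the calculation. It locates a saddle point with a single imaginary frequency of 1451i cm-1. How long are the two partial bonds there? For the bond being made, the optimised structure has H8-C1 measuring 1.11 Å at the product end of the path and H8-C1 measuring 1.37 Å at the transition state. The forecast of 1.43 Å for H8-C1 came out 0.06 Å too long, which counts as a hit. For the bond being broken, the path offers H8-C8 measuring 1.11 Å at the reactant end of the path and H8-C8 measuring 1.37 Å at the transition state. The forecast of 1.40 Å for H8-C8 came out 0.03 Å too long, which counts as a hit. Set side by side, H8-C1 at the transition state, 1.37 Å, and H8-C8, 1.37 Å, are about the same.

How far have the bonds come? To answer that, note that bond orders are Wiberg bond orders in the IAO basis and charges are IAO charges, at B3LYP-D3(BJ)/def2-SVP. The two bonds to the hydrogen show an H8-C1 bond order of 0.45 at the transition state and an H8-C8 bond order of 0.46. Along the carbon chain you find a C8-C4 bond order of 1.36, a C9-C3 bond order of 1.39 and a C2-C7 bond order of 1.37. The neighbouring chain bonds come in with a C4-C9 bond order of 1.47, a C3-C2 bond order of 1.45 and a C7-C1 bond order of 1.33. H8-C1 has covered 48% of the way to its product bond order, and H8-C8 has covered 52% of the way to its product bond order. On average the two forming and breaking bonds stand at 50% of their change in bond order. The blind forecast that the transition state would be central holds: the saddle point is central.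

At the transition state, H8-C8 and H8-C1 are about equally far along, with a synchronicity of 0.97 at the transition state. And the motion of the hydrogen? H8-C1 makes up 51% of the stretching of the two forming and breaking bonds in the imaginary mode, and H8-C8 makes up 49% of the stretching of the two forming and breaking bonds in the imaginary mode. Along the reaction coordinate, the path runs in one stage.

Next come the charges, atom by atom. The migrating hydrogen carries 0.14 e on H8 at the reactant end of the path and 0.16 e on H8 at the transition state. C8 carries -0.38 e on C8 at the reactant end of the path and -0.33 e on C8 at the transition state. C1 carries -0.29 e on C1 at the reactant end of the path and -0.33 e on C1 at the transition state.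

Now the climb, where the energies enter. For everything that comes, the level is ωB97X-D/def2-SVP//B3LYP-D3(BJ)/def2-SVP in the gas phase and the energies are given in electronic energy, unless something else is named; a barrier is counted from the reactant at its lowest located minimum. What does a surrounding continuum do to the climb? Going from the gas phase to the SMD (solvation model based on density) continuum model of acetonitrile at B3LYP-D3(BJ)/def2-SVP, in electronic energy, moves the barrier, counted from the reactant at its lowest located minimum, by 0.2 kcal/mol, which counts as about the same. Going from the gas phase to the SMD (solvation model based on density) continuum model of toluene at B3LYP-D3(BJ)/def2-SVP, in electronic energy, moves the barrier, counted from the reactant at its lowest located minimum, by 0.3 kcal/mol, which counts as about the same.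

How high is the climb, then? With the saddle point and the minima on both sides kept as optimised at B3LYP-D3(BJ)/def2-SVP, the barrier in electronic energy above the reactant at its lowest located minimum in the gas phase comes to 18.7 kcal/mol at B3LYP-D3(BJ)/def2-SVP, 21.0 kcal/mol at B3LYP/6-31G(d), 17.0 kcal/mol at PBE0-D3(BJ)/def2-SVP, 23.2 kcal/mol at ωB97X-D/def2-TZVP and 21.3 kcal/mol at ωB97X-D/def2-SVP. The blind forecast of 27.0 kcal/mol for the barrier in electronic energy above the reactant at its lowest located minimum at ωB97X-D/def2-SVP//B3LYP-D3(BJ)/def2-SVP in the gas phase came out 5.7 kcal/mol too high.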